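The forecaster could see the structures and the bonds that change, and could see no number of the calculation. The step as drawn is `C(C[N:6]1[C@H](C[C@@H](C1)OC(=O)N(C)C)C#Cc1sc2c(ncnc2c1)Nc1cc(Cl)c(cc1)OCc1cc(ccc1)F)C[CH2:3][Br:5]>>c1ccc(COc2c(Cl)cc(cc2)Nc2c3sc(C#C[C@@H]4[N+:6]5(CCC[CH2:3]5)C[C@@H](OC(N(C)C)=O)C4)cc3ncn2)cc1F.[Br-:5]`. N6 is a ring nitrogen that carries a chain of four carbons, and the last carbon of that chain, C3, bears Br5. The N6-C3 bond forms and the C3-Br5 bond breaks. The reactant is neutral; in the products the nitrogen bears a positive formal charge and the bromide a negative one. In kind, the step is a ring closure in which an amine drives out bromide from its own chain.

The forecaster reasoned that a neutral amine and a neutral alkyl bromide would give a cation and an anion. It expected this charge separation to make the transition state costly and fairly late. It reasoned that the carbon-bromine bond would have to stretch far before the new bond could pay for the building charge, with much ionic character at the saddle point. The forecaster judged bromide a good leaving group, C3 an unhindered primary carbon and the nitrogen a good nucleophile, and these should lower the barrier. It expected the tether to bend the nitrogen, carbon and bromine away from a straight line at some cost in overlap. The forecaster thought the alkynyl substituent and the carbamate oxygen would withdraw a little electron density from N6 and raise the barrier modestly. The forecaster assumed that the large heteroaromatic framework would stabilise the separating charges somewhat. The forecaster inferred a barrier figure from this balance. The forecaster expected a close N6-C3 approach at the transition state, since charge separation should push the transition state late and the short tether should favour close approach.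

The origin of the structures and energies is a neural network potential, OrbMol v2. Gas-phase electronic energy is meant, measured from the minimum on the reactant side, except where stated.

The step has a 23.1 kcal/mol barrier, and the blind guess of 23.0 kcal/mol for the barrier was 0.1 kcal/mol too low. Its energy balance is a reaction energy of -6.9 kcal/mol, between the path's two minima, with the products together as an ion pair. The path started from one initial conformer.

The bond orders are Wiberg's, taken from GFN2-xTB. The calculated saddle point has an N6-C3 bond order of 0.30 at the saddle and a C3-Br5 bond order of 0.58. By these bond orders, the transition state lies earlier than the forecaster expected.

For the breaking bond, the calculation yields C3-Br5 at 1.96 Å at the reactant end. Next comes C3-Br5 at 2.45 Å in the transition state, and the forecast of 2.50 Å for C3-Br5 lay 0.05 Å too long. The forming bond appears with N6-C3 of length 1.50 Å at the path's product end. Its counterpart at the saddle point is N6-C3 at 2.09 Å in the transition structure, and the forecast of 2.03 Å for N6-C3 turned out 0.06 Å too short. The potential stands in for ωB97M-V in def2-TZVPD.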